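Which bonds have to be made and broken here, and between which labelled atoms? Read them off the reaction as drawn: `C/[N+:9]([CH2-:6])=[CH:1]\C#N.C/[CH:4]=[CH:3]/C#N>>C[N:9]1[CH2:6][C@@H:3](C#N)[C@H:4](C)[C@H:1]1C#N`. As drawn, from left to right, this step is a 1,3-dipolar cycloaddition of an azomethine ylide to an alkene.

What are the two molecules on the left? The ylide carries a positive formal charge on N9 and a negative one on C6, its methylene end. N9 also bears a methyl group and is double-bonded to C1, and C1 bears one hydrogen and a cyano group. The alkene has its double bond between C3 and C4: C3 bears one hydrogen and a cyano group, C4 one hydrogen and a methyl group. What stands on the right? One neutral molecule, a saturated five-membered ring of one nitrogen and four carbons. Which bonds are new? C1-C4 forms, and C6-C3 forms. Which bonds are gone? No pair of atoms parts, but you lose two double bonds. C4-C3 drops to a single bond, and the carbon-nitrogen double bond of the ylide is drawn single in the product. Read round the ring and you meet N9, C6, C3, C4 and C1. The product is drawn with a defined configuration at C1, C3 and C4.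

All energies are electronic energies in the gas phase; by reaction energy is meant the difference between the separate, relaxed molecules of the two sides; the two levels differ in how the energy is computed, not in the structures: the geometries are those of B3LYP-D3(BJ)/def2-SVP. At B3LYP-D3(BJ)/def2-SVP this step's reaction energy is -52.8 kcal/mol; at B3LYP-D3(BJ)/def2-TZVP it is -47.1 kcal/mol: a shift of +5.7 kcal/mol. Within the class, over 449 counted steps, the shift has a median of +6.7 kcal/mol, eight of ten from +5.9 kcal/mol to +8.0 kcal/mol; among those counted, this step lies under that span. For a further step in this class, add 6.7 kcal/mol to the value at B3LYP-D3(BJ)/def2-SVP, and the result estimates that step's reaction energy at B3LYP-D3(BJ)/def2-TZVP, give or take 1.3 kcal/mol (how far that span reaches from its median); it is the shift's spread that the margin measures: how near either level comes to the true value is another matter. This step by the rule: -52.8 kcal/mol plus 6.7 kcal/mol comes to -46.1 kcal/mol, where B3LYP-D3(BJ)/def2-TZVP gives -47.1 kcal/mol, a gap of 1.0 kcal/mol, inside the margin; a step beyond the span's end nearer the median can still lie inside the margin, which is the span's longer side. On the same geometries the more reliable ωB97M-V/def2-TZVP gives this step a reaction energy of -61.8 kcal/mol.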